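In the step `COC[C:6]#[N+:8][CH-:5]/[CH:7]=[N:9]/C>>COC[c:6]1[n:9](C)[cH:7][cH:5][n:8]1`, a methoxymethyl group sits on C6 and a methyl group on N9. The step drawn here, read from left to right, is a ring closure of a C-imidoyl nitrile ylide to an imidazole. The reactant is an open chain: C6 is triply bonded to N8, which bears the formal positive charge, and N8 is joined to C5, which bears the formal negative charge and one hydrogen. C5 is singly bonded to C7, a carbon with one hydrogen, and C7 is doubly bonded to N9. The new bond C6-N9 closes a five-membered ring. C5-C7 rises to a double bond, and C7-N9 drops to a single bond. C6-N8, triple in the reactant, stands in the product as a ring bond. The product carries no formal charge. Every structure stays as optimised in the gas phase; a solvent model changes the energy alone; each barrier stands above the reactant at its lowest located minimum; all barriers rest on electronic energies from B3LYP-D3(BJ)/def2-SVP. The barrier of this step is 3.6 kcal/mol in the gas phase, 4.0 kcal/mol in a conductor-like polarizable continuum model of toluene: a change of +0.4 kcal/mol. In the class as counted, 64 steps, the shifts centre on a median of +0.5 kcal/mol, with eight of ten inside +0.2 kcal/mol to +0.8 kcal/mol; this step belongs to those counted and lies within that span. Where a further step of this class comes in, to get the barrier in the conductor-like model of toluene, add 0.5 kcal/mol to the one in the gas phase; the margin on that is 0.3 kcal/mol, the span's greatest distance from the median; that margin is on the change of medium alone; at 0.3 kcal/mol the margin is over half of the median's 0.5 kcal/mol: the rule says which way the barrier shifts rather than how far. This step's barrier by the rule is 3.6 kcal/mol plus 0.5 kcal/mol, which is 4.1 kcal/mol; computed in the conductor-like model of toluene, the barrier is 4.0 kcal/mol; the two lie 0.1 kcal/mol apart, inside the margin; without the 0.5 kcal/mol of the rule the gap is 0.4 kcal/mol.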